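Given `C[S@:6](=[O:7])[C:8](C)(C)[CH2:2]C1CCC1>>C[S:6][OH:7].C[C:8](C)=[CH:2]C1CCC1`, the forecaster thought at once of the oxygen on sulfur reaching across to the hydrogen on C2.

As drawn, from left to right, this step is a sulfoxide syn elimination.

The drawing can be read atom by atom. S6 carries a methyl group, O7 and C8. Besides S6 and C2, C8 carries two methyl groups. C2 carries H2, one further hydrogen and the cyclobutyl group. Across the arrow, H2-O7 forms, while H2-C2 and C8-S6 break, C2-C8 rises to a double bond, and S6-O7 drops to a single bond.

The forecaster reasoned that all of these changes would happen in one movement. It argued that the height of the barrier would depend mainly on how easily the carbon-sulfur bond lets go. The forecaster thought that C8 should help here, because a tertiary carbon-sulfur bond should be weaker. It also expected the two methyl groups to support the new double bond. The cyclobutyl group on C2 would complete a trisubstituted alkene, which should ease the barrier as well. Against this, the forecaster judged that a hydrogen next to a small ring would be slightly less willing to leave. From these points one would expect a barrier somewhat below that of a plain dialkyl sulfoxide. The forecaster expected the carbon-sulfur bond to be stretched well beyond its normal length at the transition state. The hydrogen should sit roughly midway between carbon and oxygen. The forecaster concluded that bond breaking and bond forming would be comparably advanced, and that the transition state would be central.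

Now the calculation. Its saddle point carries a single imaginary frequency of 921i cm-1. The path runs in one stage.

Start with the bond to sulfur, which begins with C8-S6 at 1.91 Å at the reactant end of the path and arrives at C8-S6 at 2.51 Å at the transition state. The forecast of 2.35 Å for C8-S6 came out 0.16 Å too short.

On the hydrogen's side, the old bond begins with H2-C2 at 1.11 Å at the reactant end of the path and arrives at H2-C2 at 1.30 Å at the transition state. The new bond ends with H2-O7 at 0.98 Å at the product end of the path, and the saddle point has H2-O7 at 1.31 Å at the transition state. The forecast of 1.30 Å for H2-O7 came out 0.01 Å too short, which counts as a hit.

Turning to how the atoms move at the saddle point, of the stretching of the three forming and breaking bonds in the imaginary mode, H2-O7 makes up 54%; of the stretching of the three forming and breaking bonds in the imaginary mode, H2-C2 makes up 46%; of the stretching of the three forming and breaking bonds in the imaginary mode, C8-S6 makes up 1%.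

What about the electrons and the bonds themselves? Bond orders are Wiberg bond orders in the IAO basis and charges are IAO charges, at B3LYP-D3(BJ)/def2-SVP. Sulfur starts with 1.00 e on S6 at the reactant end of the path and then has 0.58 e on S6 at the transition state. Its oxygen starts with -0.88 e on O7 at the reactant end of the path and then has -0.70 e on O7 at the transition state.

The computed saddle point has H2-C2 with a bond order of 0.50, H2-O7 with a bond order of 0.38 and C8-S6 with a bond order of 0.35. Between the two alkene carbons stands C2-C8 with a bond order of 1.31.

How far has each changing bond come? H2-C2 stands at 48% of its change in bond order; H2-O7 stands at 45% of its change in bond order; C8-S6 stands at 57% of its change in bond order. On average the three forming and breaking bonds stand at 50% of their change in bond order, with a synchronicity of 0.93 at the transition state. At the transition state, H2-C2 and H2-O7 are about equally far along, and along the path H2-C2 and H2-O7 change together. On the overall look of the saddle point: the blind forecast that the transition state would be central holds: the transition state is central.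

That leaves the energy of the step. What follows is electronic energy with zero-point energy at ωB97M-V/def2-TZVP on geometries from B3LYP-D3(BJ)/def2-SVP in the gas phase, with each barrier counted from the reactant at its lowest located minimum, wherever nothing else is named. Across the whole step the calculation places a reaction energy of 14.4 kcal/mol at ωB97M-V/def2-TZVP//B3LYP-D3(BJ)/def2-SVP in the gas phase, in electronic energy with zero-point energy, between the separate, relaxed molecules of the two sides.

What does the climb come to? With the saddle point and the minima on both sides kept as optimised at B3LYP-D3(BJ)/def2-SVP, the barrier in electronic energy with zero-point energy above the reactant at its lowest located minimum in the gas phase comes to 18.5 kcal/mol at B3LYP-D3(BJ)/def2-SVP, 23.8 kcal/mol at B3LYP-D3(BJ)/def2-TZVP, 25.6 kcal/mol at M06-2X/6-311+G(d,p), 26.2 kcal/mol at PBE0-D3(BJ)/def2-TZVP and 30.5 kcal/mol at ωB97M-V/def2-TZVP. The blind forecast of 28.0 kcal/mol for the barrier in electronic energy with zero-point energy above the reactant at its lowest located minimum at ωB97M-V/def2-TZVP//B3LYP-D3(BJ)/def2-SVP in the gas phase came out 2.5 kcal/mol too low.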